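`O=[c:6]1[o:1][n:3][c:5](-[c:4]2cccc(C3CCC3)c2)[o:9]1`

C5 of the ring carries an aryl group through C4, and C6 carries a carbonyl oxygen. N3 has O1 and C5 as its only neighbours, and no hydrogen stands on any labelled atom. The step is drawn as `O=[c:6]1[o:1][n:3][c:5](-[c:4]2cccc(C3CCC3)c2)[o:9]1>>O=[C:6]=[O:1].c1cc(C2CCC2)c[c:4]([N:3]=[C:5]=[O:9])c1`. The step drawn here, read from left to right, is a loss of carbon dioxide from a dioxazolone to an isocyanate (the Lossen type).

What is the reactant? Its central ring has five atoms, and two of them are oxygens. C6 lies between O1 and O9, and C5 lies between N3 and O9. The aryl group is a benzene ring bonded to the heterocycle through C4. A cyclobutyl group stands on that benzene ring, meta to C4, with one ring carbon between the two substituted positions.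

What stands on the product side? There are two molecules. One is carbon dioxide, `O=[C:6]=[O:1]`, built from C6, O1 and the carbonyl oxygen. The other is the aryl isocyanate `[O:9]=[C:5]=[N:3][c:4]1cccc(C2CCC2)c1`, with the chain C4, N3, C5, O9.

Which bonds are new, and which are gone? C4-N3 forms, the one new bond between atoms that were apart in the reactant. C4 passes from C5 to N3, and C4-C5 breaks. N3-O1 breaks, and C6-O9 breaks, which makes three broken bonds and parts the ring into the two product molecules.

What becomes of the bonds that stay? C5-O9 rises to a double bond, and O1-C6 rises to a double bond. C5 ends with N3 and O9 as its two neighbours, and C6 ends with two oxygens as its neighbours.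

Reaction energies are differences between the separate, relaxed molecules of the two sides; one set of geometries, optimised at B3LYP-D3(BJ)/def2-SVP, serves both levels; the comparison is of electronic energies in the gas phase.

This step's reaction energy reads -40.6 kcal/mol at B3LYP-D3(BJ)/def2-SVP and -44.4 kcal/mol at B3LYP-D3(BJ)/def2-TZVP; the shift is -3.8 kcal/mol.

Within the class, over 256 counted steps, the shift has its median at -3.9 kcal/mol; -4.5 kcal/mol to -3.5 kcal/mol holds eight of ten; this step, one of those counted, lies inside that span.

For a further step in this class, the reaction energy at B3LYP-D3(BJ)/def2-TZVP is estimated as the one at B3LYP-D3(BJ)/def2-SVP less 3.9 kcal/mol, give or take 0.6 kcal/mol, as far as that span reaches from the median; such a margin covers the move from one level to the other and says nothing of the error left at the second.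

On this step: -40.6 kcal/mol less 3.9 kcal/mol gives -44.5 kcal/mol; at B3LYP-D3(BJ)/def2-TZVP the calculation gives -44.4 kcal/mol, 0.1 kcal/mol away, inside the margin.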